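`C[Si](C)(C)C/C=[C:2]1/[CH2:1][C:6](=O)[O:3]1>>C[Si](C)(C)CC=[C:2]=[O:3].O=[C:6]=[CH2:1]`

`O=[C:6]1[CH2:1]/[C:2](=C/c2ccncc2)[O:3]1>>O=[C:6]=[CH2:1].C(c1ccncc1)=[C:2]=[O:3]`

Each of the two reactions drawn here, read from left to right, is a [2+2] cycloreversion of a 4-alkylidene beta-lactone to two ketenes.

The single change between the two structures is the group on the exocyclic alkene carbon: the (trimethylsilyl)methyl member carries a methylene unit bearing a trimethylsilyl group there, and the 4-pyridyl member carries a pyridine ring. The rest of the two reactants is identical. Each contains a four-membered lactone ring of three carbons and one oxygen. Within that ring, C2 is bonded to C1 and O3, C1 is a methylene carbon bonded to C6, and C6 is the carbonyl carbon of the ester, bonded to O3. Outside the ring, C2 is double-bonded to an unlabelled alkene carbon that bears one hydrogen and the changed group. This alkene carbon stands next to C2, and the changed group is bonded to no reacting atom. In both reactions C1-C2 and C6-O3 break, and the ring opens into two fragments. C1-C6 rises to a double bond, and O3-C2 rises to a double bond. C1 and C6, with the carbonyl oxygen on C6, make up the parent ketene in both reactions. C2 and O3, with the alkene carbon, make up the second ketene, which bears the changed group on its terminal carbon.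

All barriers here are electronic energies in the gas phase; two barriers that lie 1.0 kcal/mol or less apart count as too close to call; one set of geometries, from B3LYP-D3(BJ)/def2-SVP, serves both levels; either member's barrier starts from the reactant at its lowest located minimum. At B3LYP-D3(BJ)/def2-SVP the calculation gives 48.8 kcal/mol for the (trimethylsilyl)methyl member and 43.5 kcal/mol for the 4-pyridyl member; between the two lies a gap of 5.3 kcal/mol, the 4-pyridyl member being the lower. At B3LYP-D3(BJ)/def2-TZVP, the (trimethylsilyl)methyl member has a barrier of 44.7 kcal/mol and the 4-pyridyl member one of 39.2 kcal/mol: the 4-pyridyl member has the lower barrier, by 5.5 kcal/mol. From B3LYP-D3(BJ)/def2-SVP to B3LYP-D3(BJ)/def2-TZVP the (trimethylsilyl)methyl member's barrier moves by -4.1 kcal/mol and the 4-pyridyl member's by -4.3 kcal/mol; the 4-pyridyl member's barrier less the (trimethylsilyl)methyl member's makes a gap of -5.3 kcal/mol before the change and of -5.5 kcal/mol after, a move of 0.2 kcal/mol. Over 39 counted pairs, made of 40 reactions of this class, barriers move by 4.1 kcal/mol in the median, gaps by 0.3 kcal/mol, each taken without its sign; in eight of ten pairs the gap moves by 0.6 kcal/mol at most; of the 25 pairs whose gap is called at B3LYP-D3(BJ)/def2-SVP, the order at B3LYP-D3(BJ)/def2-TZVP is the same in 25, the reverse in none and too close to call in none; the count takes in this pair too. If a further pair of this class is in question, the gap at B3LYP-D3(BJ)/def2-SVP stands for the gap at B3LYP-D3(BJ)/def2-TZVP, give or take 0.6 kcal/mol in eight cases of ten; a barrier by itself moves by 4.1 kcal/mol in the median, at least twice as far as a gap (0.3 kcal/mol); these numbers leave aside how near either level comes to the truth. Here the gap moves by 0.2 kcal/mol, which is within the allowance of 0.6 kcal/mol; and the order stands: the lower barrier is the 4-pyridyl member's at B3LYP-D3(BJ)/def2-SVP and at B3LYP-D3(BJ)/def2-TZVP.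

How often such an estimate holds was counted on some computed cases of the class; for further cases it may hold less often.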